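`CC1([CH2:5][CH2:6][NH2:4])CO1`

C5-H6 has to form, while C6-H6 and C5-C6 have to break. The reaction as drawn is `CC1([CH2:5][CH2:6][NH2:4])CO1>>[NH2+:4]=[CH-:6].CC1([CH3:5])CO1`. This step is classed by the bonds that change in it: a carbon-hydrogen bond forms, a carbon-carbon bond breaks, a carbon-hydrogen bond breaks and a carbon-nitrogen single bond becomes a double bond; the other members are steps that start from one molecule, taken from two public data sets and computed anew, that share this pattern. Of a structure only the changing bonds, and which of them have an atom in common, decide on membership; 10 non-hydrogen atoms is the largest member's size.

The starting material is a single molecule, an epoxide. Its three-membered ring holds two carbons and an oxygen. The ring carbon that bears no hydrogen carries a methyl group and a two-carbon chain ending in a primary amine. C5 is the chain's methylene attached directly to that ring carbon. C6 is the next methylene along, and it carries N4, an amino nitrogen with two hydrogens. H6 is one of the two hydrogens on C6. In the step H6 passes from C6 to its neighbour: the C6-H6 bond breaks and the C5-H6 bond forms. The C5-C6 bond breaks in the same step, and C6-N4, a single bond in the reactant, rises to a double bond. Two molecules come out. One holds only C6 and N4 as heavy atoms: C6 now bears one hydrogen and a formal negative charge, and N4 bears two hydrogens and a formal positive charge. The other is an epoxide in which C5 is now a methyl group, which gives its ring carbon two methyl groups.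

Gas phase, electronic energies, barriers from the minimum at the reactant end of the path; the geometries come from B3LYP-D3(BJ)/def2-SVP. From B3LYP/def2-SVP to B3LYP-D3(BJ)/def2-SVP this step's barrier goes from 72.5 kcal/mol to 72.3 kcal/mol: by -0.2 kcal/mol. Its class, 94 steps computed alike, has a median of 0.0 kcal/mol for that change, with eight of ten from -0.5 kcal/mol to +0.4 kcal/mol: this step lies inside that span. A small median move, 0.0 kcal/mol: the allowance is what to mind; for a next step of this class computed alike, add the class's median to its barrier at B3LYP/def2-SVP and allow 0.5 kcal/mol either way for the barrier at B3LYP-D3(BJ)/def2-SVP: it held in eight of ten or more of these steps. With nothing added this step's barriers at B3LYP/def2-SVP and at B3LYP-D3(BJ)/def2-SVP lie 0.2 kcal/mol apart; adding the median gives 72.5 kcal/mol and leaves 0.2 kcal/mol: within the allowance. The 94 steps counted include this step.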